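I start where the forecaster started. On seeing `[H]/N=[C:9]1\[CH2:8][N:4]=[C:3]1N` the forecaster thought of a small ring that should open into a chain. I check that against the drawing. The ring has four atoms: C9, C3, N4 and C8. Inside the ring, C3 and N4 share a double bond. C9 carries an imine nitrogen outside the ring. C3 carries an amino group. The product is `C=NC(N)=C=N`, an open chain.

Now the bonds. C8-C9 breaks. C3-C9 rises to a double bond. C3-N4 drops to a single bond. C8-N4 rises to a double bond. That is the whole change, as drawn in `[H]/N=[C:9]1/[C:3](N)=[N:4][CH2:8]1>>N=[C:9]=[C:3](N)[N:4]=[CH2:8]`.

What did the forecaster make of it? The forecaster reasoned that this was a four-electron electrocyclic opening. It expected the amino group to push electrons toward C3 as the ring bond stretched. It expected the imine nitrogen on C9 to take up electron density on the other side. The forecaster thought that push and pull would work in the same direction, and that the lone pair on N4 would ease the shift of the double bond toward C8. The forecaster concluded that the barrier should therefore come out below that of a plain hydrocarbon ring of the same kind. It also reasoned that the breaking bond would have to stretch a good way before the new pi systems could take over. The geometry at the top was expected to lie midway between ring and chain.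

Now I go through the calculation, geometry at the start. The optimised ring has C8-C9 at 1.54 Å at the reactant end of the path. At the saddle point I find C8-C9 at 2.24 Å at the transition state, and the reacting atoms form a ring of four atoms there. On that length, the forecast of 2.10 Å for C8-C9 was 0.14 Å too short, which counts as a hit. The vibrational analysis returns a single imaginary frequency of 538i cm-1.

Next question: how far have the bonds come? A word on terms: by bond order is meant the Wiberg bond order in the IAO basis, by charge the IAO charge. The breaking bond shows a C8-C9 bond order of 0.45 at the transition state. Its neighbours show a C3-C9 bond order of 1.17, a C3-N4 bond order of 1.44 and a C8-N4 bond order of 1.39. In terms of progress, C8-C9 has covered 58% of the way to its product bond order. I also note that along the path the bonds change in one stage. The blind forecast that the transition state would be central holds: this is a central transition state.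

Now the energies. The convention comes once: what follows is electronic energy at B3LYP-D3(BJ)/def2-SVP in the gas phase wherever nothing else is named, with each barrier counted from the minimum at the reactant end of the path. From end to end the computed path has a reaction energy of 18.2 kcal/mol in electronic energy between the minima at the two ends of the path at B3LYP-D3(BJ)/def2-SVP in the gas phase. The climb to the saddle point comes out as a 34.9 kcal/mol barrier in electronic energy above the minimum at the reactant end of the path at B3LYP-D3(BJ)/def2-SVP in the gas phase. Concerning that height, the blind forecast of 28.0 kcal/mol for the barrier in electronic energy above the minimum at the reactant end of the path at B3LYP-D3(BJ)/def2-SVP in the gas phase was 6.9 kcal/mol too low.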